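Compound P is `CC(=O)NC[c:4]1cc(C2CC2)c[cH:5][c:7]1-[n:2]1[c:3]([CH3:6])nn[c:8]1C`. Start at the acetyl end: the carbonyl carbon is bonded to an amide nitrogen, and that nitrogen to a methylene carbon. The methylene carbon is attached to C4 of a benzene ring, which carries a cyclopropyl group opposite C7. C7 stands beside C4 and is bonded to N2 of a triazole ring, and N2-C7 is the moving part. Compound Q is `CCc1[nH]c(O)nc1C(=O)c1c[c:11]([CH3:16])[c:9](-[n:18]2[c:12]([CH3:10])nc[cH:13]2)[cH:17]c1`. Here the walk starts at the ethyl group on an imidazole ring that also bears a hydroxy group. A ketone carbon links that ring to a benzene ring, and opposite the ketone carbon lies C9. C9 is bonded to N18 of a second imidazole ring, and N18-C9 is the moving part. In each the step is the passage of two linked aromatic rings through one plane. The drawings are alike at the moving part: in each, a ring nitrogen is bonded to a benzene carbon, with a ring atom on either side of each end of that bond. They differ in the ring on the nitrogen side, a triazole in compound P and an imidazole in compound Q, and in the groups on the flanking atoms. The origin of both energies and geometries is a neural network potential, OrbMol v2. The flanking atoms are the ones to read first, beginning with compound P. Around N2-C7 of compound P, C3 bears a methyl group, C8 bears a methyl group, C4 bears a methylene carbon and C5 bears a hydrogen. Going through the plane brings C3 of compound P past C5 and C8 past C4. The angle between the two ring planes of compound P is about 85° at the start, 5° at the transition state and about 85° at the end. At the transition state, where C3 of compound P meets C5, H6···H5 is down to 1.86 Å. The same reading now goes to compound Q. Next to the axis of compound Q, C13 bears a hydrogen, C12 bears a methyl group, C17 bears a hydrogen and C11 bears a methyl group. In the flat form of compound Q C12 lines up with C17, and C13 with C11. The twist of one ring against the other of compound Q is about 90° at the start, 0° at the saddle and about 85° at the end. The torsion angle C12-N18-C9-C11 of compound Q is 180° in the transition structure. Where C12 of compound Q passes C17, the nearest approach is H10···H17 at 1.98 Å. On the edge where C13 of compound Q faces C11, the closest contact at the transition state is H13···H16 at 1.96 Å. The angle N18-C9-C17 of compound Q moves from 119° through 118° in the transition structure to 119°. N18-C9 of compound Q is 1.43 Å at all three points. What does each rotation cost? Values are gas-phase electronic energy, measured from the starting minimum. The calculation finds a barrier of 32.1 kcal/mol for compound P and a 12.2 kcal/mol barrier for compound Q. One starting conformer of each molecule was followed. In each molecule the start and end are drawn alike, and no bond forms or breaks. The end of compound P lies at 0.0 kcal/mol against the start, which counts as level, and the end of compound Q lies at 0.0 kcal/mol against the start, which counts as level. The barrier of compound P is 19.9 kcal/mol higher than that of compound Q. The far ends of the drawings also part ways, with an acetamide and a cyclopropyl group in compound P and a hydroxy imidazole ketone in compound Q. These are different molecules, so a gap in barrier need not come from the axis alone. A word on the method belongs here. The potential approximates ωB97M-V/def2-TZVPD. The last remark concerns the path itself. Each molecule has a single located saddle point here, and more may exist.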